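Both reactions join a diene to the same partner, `C[N:3]=[O:9]`. The methyl member starts from the diene `[CH2:6]=[CH:1][C:5](=[CH2:8])C` and the cyclopropyl member from the diene `[CH2:6]=[CH:1][C:5](=[CH2:8])C1CC1`. Two new bonds form, C8-N3 and C6-O9. The varied group stands on C5, an inner carbon of the diene. C5 forms no new bond of its own, but it is joined directly to C8, one of the two diene ends, and to C1. The products `C[C:5]1=[CH:1][CH2:6][O:9][N:3](C)[CH2:8]1` and `C[N:3]1[CH2:8][C:5](C2CC2)=[CH:1][CH2:6][O:9]1` each hold a ring of six atoms, with the group still on C5.

What should this change do to the barrier? The forecaster reasoned that the nitroso partner would act as the electron-poor component. It expected the barrier to depend mostly on how well the group on C5 would feed electron density into the diene. The forecaster judged methyl to be a weak donor. It reasoned that a cyclopropyl ring would be a considerably better one, and that its donation would be relayed from C5 to C8 and C6, though it was mistaken about C6, since by resonance a donor on C5 feeds only C8. The forecaster expected the extra size of the ring to cost little. The electronic gain should be real but limited, since a three-membered ring would donate less than a true heteroatom. The forecaster expected the cyclopropyl member to have the lower barrier, and it guessed a size for the gap.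

What follows is electronic energy at ωB97M-V/def2-TZVP on geometries from B3LYP-D3(BJ)/def2-SVP in the gas phase wherever nothing else is named, with each barrier counted from the separated molecules. Each member's transition state is the exo one; the endo paths are not compared here. The blind forecast that the cyclopropyl member would have the lower barrier holds: the barrier in electronic energy above the separated molecules at ωB97M-V/def2-TZVP//B3LYP-D3(BJ)/def2-SVP in the gas phase for the methyl member, 22.2 kcal/mol, is higher than that for the cyclopropyl member, 20.8 kcal/mol. As to the size of the gap, the blind forecast of 1.5 kcal/mol for the gap by which the cyclopropyl member would lie below the other, both barriers taken in electronic energy above the separated molecules at ωB97M-V/def2-TZVP//B3LYP-D3(BJ)/def2-SVP in the gas phase, came out 0.1 kcal/mol too large, which counts as a hit. Set side by side, the barrier in electronic energy above the separated molecules at ωB97M-V/def2-TZVP//B3LYP-D3(BJ)/def2-SVP in the gas phase of the cyclopropyl member lies 1.4 kcal/mol below that of the methyl member.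

The bond orders are of Wiberg's kind, in the IAO basis, at B3LYP-D3(BJ)/def2-SVP. How far has the new bond at C8 come in each member, beside the one at C6? At the transition state of the methyl member, C6-O9 is less advanced than C8-N3, and at the transition state of the cyclopropyl member, C8-N3 is further along than C6-O9.

What else can be compared at the transition state? Here the two members are about the same in the mean share of their change in bond order that the two forming bonds have made, the share of its change in bond order that C8-N3 has made, the share of its change in bond order that C6-O9 has made and the synchronicity, all at the transition state. Along the path, the transition state is early in both members.

Where does the step end? For the two products, the reaction energy in electronic energy between the separate, relaxed molecules of the two sides at ωB97M-V/def2-TZVP//B3LYP-D3(BJ)/def2-SVP in the gas phase for the methyl member, -35.8 kcal/mol, and that for the cyclopropyl member, -36.1 kcal/mol, are about the same.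

A second pair of barriers stands beside the first, and the barrier in electronic energy above the separated molecules at B3LYP-D3(BJ)/def2-SVP in the gas phase for the cyclopropyl member, 10.2 kcal/mol, is lower than that for the methyl member, 11.8 kcal/mol.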